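`CCC[C:1]#[N+:4][S-:6].CO[CH:5]=[CH2:8]>>CCC[C:1]1=[N:4][S:6][CH2:8][C@H:5]1OC`

`Fc1ccccc1[C:1]#[N+:4][S-:6].CO[CH:5]=[CH2:8]>>CO[C@@H:5]1[C:1](c2ccccc2F)=[N:4][S:6][CH2:8]1`

Each of the two reactions drawn here, read from left to right, is a 1,3-dipolar cycloaddition of a nitrile sulfide to an alkene.

Both reactions share the same alkene partner, methyl vinyl ether, and the same three-atom chain of the nitrile sulfide. In that chain C1 is triply bonded to N4, which carries a formal positive charge, and N4 is bonded to S6, which carries a formal negative charge. In the alkene, C5 bears the methoxy group and is doubly bonded to C8, a methylene end. Two bonds form in each reaction: C1-C5 and S6-C8. No bond breaks outright. C1-N4 drops to a double bond and C5-C8 drops to a single bond. The one group that differs sits on C1, an atom that gains a bond: the propyl member has a straight chain of three carbons there, and the 2-fluorophenyl member has a benzene ring joined to C1, with fluorine on the ring carbon adjacent to the point of attachment. Each product is neutral and holds a five-membered ring of three carbons, one nitrogen and one sulfur. In that ring, C1 keeps its group and a double bond to N4, S6 is joined to the methylene carbon C8, and C5 carries the methoxy group and a hydrogen as a stereocentre.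

For either member a barrier is the height above the separated molecules; the geometries come from B3LYP-D3(BJ)/def2-SVP for both kinds of energy, the harmonic frequencies from the same level; a gap is called only where it is larger than 1.0 kcal/mol; the numbers compared are barriers at B3LYP-D3(BJ)/def2-SVP in the gas phase; for the free energies every molecule counts as an ideal gas at 1 atm and 298.15 K; two freely moving molecules have become one body at the saddle point, which trades translation and rotation for vibration, and the free energy counts this trade where the electronic energy does not.

In electronic energy one finds a barrier of 7.9 kcal/mol for the propyl member and of 8.3 kcal/mol for the 2-fluorophenyl member: the two lie 0.4 kcal/mol apart, too close to call.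

For the propyl member the barrier in free energy is 19.9 kcal/mol, for the 2-fluorophenyl member it is 21.8 kcal/mol: the propyl member has the lower one, by 1.9 kcal/mol.

With the change of the kind of energy the propyl member's barrier moves by +12.0 kcal/mol and the 2-fluorophenyl member's by +13.5 kcal/mol; the gap, the 2-fluorophenyl member's barrier less the propyl member's, goes from +0.4 kcal/mol to +1.9 kcal/mol: a move of 1.5 kcal/mol.

With 522 pairs of 364 reactions of this class counted, a single barrier moves by a median of 13.0 kcal/mol, the gap of a pair by a median of 0.5 kcal/mol, signs left aside; eight of ten gaps keep within 1.0 kcal/mol; of the 284 pairs whose gap is called in electronic energy, the order is kept in free energy by 229, turned round by 1 and too close to call for 54; this pair is among those counted.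

For a further pair of this class, carry the gap over from electronic energy to free energy unchanged and allow 1.0 kcal/mol, which covers eight cases of ten; a barrier by itself moves by 13.0 kcal/mol in the median, at least twice as far as a gap (0.5 kcal/mol); how true the harmonic treatment is lies outside these numbers.

For this pair the gap's move is 1.5 kcal/mol: beyond the 1.0 kcal/mol of eight in ten; the order of the two is too close to call in electronic energy and called in free energy, with the propyl member the lower.

How often such an estimate holds was counted on some computed cases of the class; for further cases it may hold less often.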